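Notes to self: start with the groups on the reacting atoms, reading them off `O=c1o[cH:9][cH:4][cH:6][cH:8]1.C/[CH:2]=[CH:3]/[N+](=O)[O-]>>C[C@@H:2]1[C@@H:8]2C(=O)O[C@@H:9]([CH:4]=[CH:6]2)[C@H:3]1[N+](=O)[O-]`. In the ring, C9 carries the ring oxygen and C8 sits next to the carbonyl carbon. C6 and C4 link those two atoms along the other side of the ring. On the alkene, C3 bears the nitro group and C2 bears the methyl group.

As drawn, from left to right, this step is a Diels-Alder reaction of a 2-pyrone with an alkene.

As drawn, C8-C2 and C9-C3 are the new bonds. C2-C3 drops to a single bond, and C4-C6 is the double bond left in the bridged product.

What should this cost? The forecaster reasoned that the nitro group would make the alkene strongly electron-poor and speed the reaction. It judged that the methyl group on C2 would add a small cost. The forecaster argued that the ring would have to give up partial delocalization, and that the bridged framework of the product would also cost energy. From the structures, the barrier should then sit above that of a simple open-chain diene with an activated alkene. The forecaster reasoned that two new sigma bonds would replace two pi bonds, and that these losses would pay back part of that gain, leaving a moderately downhill reaction.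

Now for the calculation. Here the level is ωB97M-V/def2-TZVP//B3LYP-D3(BJ)/def2-SVP in the gas phase, energies are told in electronic energy and a barrier is measured from the separated molecules, save where something else is named.

The saddle point lies at a barrier of 16.7 kcal/mol above the separated molecules, in electronic energy at ωB97M-V/def2-TZVP//B3LYP-D3(BJ)/def2-SVP in the gas phase. On the climb, the blind forecast of 23.0 kcal/mol for the barrier in electronic energy above the separated molecules at ωB97M-V/def2-TZVP//B3LYP-D3(BJ)/def2-SVP in the gas phase came out 6.3 kcal/mol too high.

Next, the same geometries with other levels on top: the barrier in electronic energy above the separated molecules in the gas phase, always with the saddle point and the minima on both sides as optimised at B3LYP-D3(BJ)/def2-SVP, comes to 12.1 kcal/mol at B3LYP-D3(BJ)/def2-SVP, 17.5 kcal/mol at ωB97X-D/6-311+G(d,p), 15.1 kcal/mol at ωB97X-D/def2-SVP and 16.7 kcal/mol at ωB97M-V/def2-TZVP. Each of the two shifts is worth writing down on its own. Set against B3LYP-D3(BJ)/def2-SVP, ωB97X-D/def2-SVP//B3LYP-D3(BJ)/def2-SVP raises the barrier, counted from the separated molecules, by 3.0 kcal/mol; both barriers are in electronic energy in the gas phase. In the same terms, set against B3LYP-D3(BJ)/def2-SVP, ωB97X-D/6-311+G(d,p)//B3LYP-D3(BJ)/def2-SVP raises the barrier, counted from the separated molecules, by 5.4 kcal/mol; both barriers are in electronic energy in the gas phase.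

Last, where the step leads. The path ends with a reaction energy of -22.0 kcal/mol between the minima at the two ends of the path, in electronic energy at ωB97M-V/def2-TZVP//B3LYP-D3(BJ)/def2-SVP in the gas phase. The geometry's own level gives a reaction energy of -14.3 kcal/mol between the minima at the two ends of the path, in electronic energy at B3LYP-D3(BJ)/def2-SVP in the gas phase. The two sides show a reaction energy of -30.0 kcal/mol between the separate, relaxed molecules of the two sides, in electronic energy at ωB97M-V/def2-TZVP//B3LYP-D3(BJ)/def2-SVP in the gas phase. The blind forecast of -21.0 kcal/mol for the reaction energy in electronic energy between the separate, relaxed molecules of the two sides at ωB97M-V/def2-TZVP//B3LYP-D3(BJ)/def2-SVP in the gas phase came out 9.0 kcal/mol too high.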